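The bonds of this step change in a ring of five reacting atoms at the saddle point, in the reaction drawn as `CC[N+:7](=[CH2:2])[O-:1].C/[CH:9]=[N:5]/C>>CC[N:7]1[CH2:2][N:5](C)[C@@H:9](C)[O:1]1`. The shape of this transition state is endo.

Where do these atoms come from? Three of them belong to `[CH2:2]=[N+:7]([O-:1])CC`: O1, N7 and C2, a chain with N7 in the middle. The other two belong to `C/[CH:9]=[N:5]/C`: N5 and C9, joined by a double bond. As drawn, from left to right, this step is a 1,3-dipolar cycloaddition of a nitrone to an imine.

What does the nitrone bear at its reacting atoms? C2 is a methylene end with two hydrogens, and it is doubly bonded to N7. N7 carries the formal positive charge and an ethyl group. O1 is bonded to N7 alone and carries the formal negative charge.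

What does the imine bear at its reacting atoms? C9 carries a methyl group and one hydrogen. N5 carries a methyl group. Each end of the double bond thus has one methyl group, and only the carbon end has a hydrogen.

Which new bonds join the two molecules? C2-N5 forms at one end of the chain, and O1-C9 forms at the other. The methylene carbon of the nitrone is thereby tied to the nitrogen of the imine, and the oxygen of the nitrone to the carbon of the imine.

What becomes of the bonds already present? C2-N7 drops to a single bond, and N5-C9 drops to a single bond. N7-O1 is drawn as a single bond on both sides of the arrow.

What does the product look like? `CC[N:7]1[CH2:2][N:5](C)[C@@H:9](C)[O:1]1` is a neutral ring of five atoms, and the formal charges of the nitrone are gone from it. Going round, the ring runs from O1 to N7, C2, N5 and C9, and then back to O1. The ethyl group stays on N7, the methyl group stays on N5, and C2 keeps its two hydrogens. C9, between N5 and O1, keeps its methyl group and its hydrogen, and it is drawn as a stereocentre.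

How far a bond has come means the share that it has made of its change in Wiberg bond order between the path's two ends; energies are electronic, at B3LYP-D3(BJ)/def2-SVP, in the gas phase, counted from the complex of the two partners.

21.6 kcal/mol up to the saddle point, -13.8 kcal/mol from end to end of the path.

At the saddle point C2-N5 measures 2.03 Å (bond order 0.43) and O1-C9 measures 1.98 Å (bond order 0.42).

There the two forming bonds have come 44% of their way on the mean; in its class, 39 steps computed alike, the median is 44% and eight of ten lie between 39% and 47%: this step lies inside that span.

Of these steps the half with a reaction energy of -12.6 kcal/mol or under has its saddle points at a median of 43%, the other half at 46%: in this class the bonds have come less far at the saddle points of the more downhill steps; this step is of the more downhill half.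

Its class beside two others computed alike, in the order of their median reaction energies; each gives that median and the median of how far the bonds have come at the saddle points: a 1,3-dipolar cycloaddition of a nitrile oxide to an alkene, 1,474 steps: -34.6 kcal/mol, 26%; this step's class, 39 steps: -12.6 kcal/mol, 44%; a four-electron ring opening of a 1-azetine, 329 steps: -6.0 kcal/mol, 47%.

In this step's class the bonds have come within 5 points of the class's median in eight of ten or more of the steps: so much to allow for on a next step of the class; less far the more downhill that next step is. At the more reliable ωB97M-V/def2-TZVP the median reaction energy for the 1,3-dipolar cycloaddition of a nitrile oxide to an alkene would be about -45 kcal/mol in place of -34.6 kcal/mol.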